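`COC[CH2:11]/[CH:7]=[CH:5]\[CH:4]=[CH:10]/[CH:1]=[CH2:8]>>COC/[CH:11]=[CH:7]/[CH:5]=[CH:4]\[CH:10]=[CH:1]/[CH3:8]`

`Fc1ccc([CH2:11]/[CH:7]=[CH:5]\[CH:4]=[CH:10]/[CH:1]=[CH2:8])cc1>>Fc1ccc(/[CH:11]=[CH:7]/[CH:5]=[CH:4]\[CH:10]=[CH:1]/[CH3:8])cc1`

The two reactions drawn here belong to one class: read from left to right, each is a [1,7]-sigmatropic hydrogen shift.

The single change between the two structures is the group on C11: the methoxymethyl member carries a methoxymethyl group there, the 4-fluorophenyl member a 4-fluorophenyl group. In the methoxymethyl member, a methylene joins C11 to an ether oxygen, and that oxygen bears a methyl group. In the 4-fluorophenyl member, a benzene ring is bonded directly to C11, and its fluorine stands on the ring carbon opposite that bond. The rest of each molecule is one open chain of seven carbons, running C11, C7, C5, C4, C10, C1, C8, with double bonds at C7-C5, C4-C10 and C1-C8. C11 is a saturated carbon holding H11, and C8 is a methylene end. In both members, H11-C8 forms and H11-C11 breaks. Along the chain, C11-C7, C5-C4 and C10-C1 each rise to a double bond, while C7-C5, C4-C10 and C1-C8 each drop to a single bond. The changed group sits on C11, an atom that gives up its bond to H11. Each product is an open-chain triene with C8 as a methyl end and the changed group on C11, now a double-bond carbon.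

Each structure is optimised at B3LYP-D3(BJ)/def2-SVP, and the harmonic frequencies are computed on it at the same level; a gap is called only where it is larger than 1.0 kcal/mol; for either member a barrier is the height above the reactant at its lowest located minimum; all barriers here come from one level, B3LYP-D3(BJ)/def2-SVP, in the gas phase; for the free energies every molecule counts as an ideal gas at 1 atm and 298.15 K.

For the methoxymethyl member the barrier in electronic energy is 19.9 kcal/mol, for the 4-fluorophenyl member it is 18.2 kcal/mol; the gap is 1.7 kcal/mol, and the lower barrier is the 4-fluorophenyl member's.

The barriers in free energy are 19.5 kcal/mol for the methoxymethyl member and 18.0 kcal/mol for the 4-fluorophenyl member: the 4-fluorophenyl member has the lower one, by 1.5 kcal/mol.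

The barriers move by -0.4 kcal/mol for the methoxymethyl member and by -0.2 kcal/mol for the 4-fluorophenyl member between electronic energy and free energy; with its sign, as the 4-fluorophenyl member's barrier less the methoxymethyl member's, the gap reads -1.7 kcal/mol and then -1.5 kcal/mol: a move of 0.2 kcal/mol.

With 164 pairs of 66 reactions of this class counted, a single barrier moves by a median of 0.7 kcal/mol, the gap of a pair by a median of 0.3 kcal/mol, signs left aside; eight of ten gaps keep within 0.7 kcal/mol; counted over the 102 pairs whose gap is called in electronic energy: the same order in free energy in 79, the other order in none, too close to call in 23; this pair is among those counted.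

With a further pair of the class in view, what the gap is in electronic energy serves as the estimate in free energy, and 0.7 kcal/mol is what eight of ten keep within; against a gap's 0.3 kcal/mol, a barrier's own median move is 0.7 kcal/mol: twice as much or more; the 0.7 kcal/mol comes from the spread of the gaps' moves and holds nothing of the error of the harmonic treatment.

This pair's own move of the gap, 0.2 kcal/mol, lies within the 0.7 kcal/mol of eight in ten; the 4-fluorophenyl member has the lower barrier in electronic energy and in free energy alike: the order holds.

How often such an estimate holds was counted on some computed cases of the class; for further cases it may hold less often.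

Outside that comparison, on the same geometries, the more reliable ωB97M-V/def2-TZVP gives electronic barriers of 26.4 kcal/mol for the methoxymethyl member and 25.2 kcal/mol for the 4-fluorophenyl member.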